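`O=[C:2]([CH3:8])[N-:4][O:5][C:9](=O)c1ccc(F)cc1`

What do people mean by "the barrier" of a step, when one saddle point can be quoted as several different numbers?

Let us take a real case and begin with three bonds: C8-N4, C8-C2 and N4-O5. Here is the step as drawn: `O=[C:2]([CH3:8])[N-:4][O:5][C:9](=O)c1ccc(F)cc1>>O=[C:2]=[N:4][CH3:8].O=[C:9](c1ccc(F)cc1)[O-:5]`. On the left, C8, the methyl carbon, is bonded to C2, while N4 carries the negative charge and is bonded to O5. On the right, C8 is bonded to N4. So C8-N4 forms, C8-C2 breaks and N4-O5 breaks. C2-N4 rises to a double bond. The negative charge now stands on O5, in the carboxylate, and the ring with its fluorine is drawn alike on both sides. One anion goes in; one neutral molecule and one anion come out.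

The step drawn here, read from left to right, is a Lossen rearrangement of an O-acyl hydroxamate anion to an isocyanate and a carboxylate ion.

Two questions are open. How high is the climb from the reactant to the saddle point? And how does that height read when we change what we count, or how we compute it?

Before any number, we need the convention. Energies are given in electronic energy at ωB97M-V/def2-TZVP//B3LYP-D3(BJ)/ma-def2-SVP (with p functions on hydrogen) in a conductor-like polarizable continuum model of water, unless something else is named, and a barrier is counted from the reactant at its lowest located minimum; the geometries were optimised in that medium too. Our starting point is a barrier in electronic energy above the reactant at its lowest located minimum at ωB97M-V/def2-TZVP//B3LYP-D3(BJ)/ma-def2-SVP (with p functions on hydrogen) in a conductor-like polarizable continuum model of water that comes to 29.0 kcal/mol.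

Now walk from the bare electronic energy through the other kinds, keeping the same saddle point and the same reactant throughout. The first stop is a barrier in electronic energy with zero-point energy above the reactant at its lowest located minimum at ωB97M-V/def2-TZVP//B3LYP-D3(BJ)/ma-def2-SVP (with p functions on hydrogen) in a conductor-like polarizable continuum model of water that comes to 26.1 kcal/mol. The enthalpy of activation is the difference in enthalpy between the saddle point and the reactant, the heat needed at constant pressure to bring the reactant to the saddle point. The next stop is a barrier in enthalpy above the reactant at its lowest located minimum at ωB97M-V/def2-TZVP//B3LYP-D3(BJ)/ma-def2-SVP (with p functions on hydrogen) in a conductor-like polarizable continuum model of water that comes to 26.7 kcal/mol. Moving on to free energy, we reach a barrier in free energy (harmonic, 1 atm) above the reactant at its lowest located minimum at ωB97M-V/def2-TZVP//B3LYP-D3(BJ)/ma-def2-SVP (with p functions on hydrogen) in a conductor-like polarizable continuum model of water that comes to 24.8 kcal/mol. Treating the low modes differently brings us to a barrier in free energy (low modes after Grimme, 1 atm) above the reactant at its lowest located minimum at ωB97M-V/def2-TZVP//B3LYP-D3(BJ)/ma-def2-SVP (with p functions on hydrogen) in a conductor-like polarizable continuum model of water that comes to 25.3 kcal/mol.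

The remaining choice on this ladder is the standard state. With the harmonic treatment, we arrive at a barrier in free energy (harmonic, 1 M) above the reactant at its lowest located minimum at ωB97M-V/def2-TZVP//B3LYP-D3(BJ)/ma-def2-SVP (with p functions on hydrogen) in a conductor-like polarizable continuum model of water that comes to 24.8 kcal/mol. With the low modes treated as before, the figure is a barrier in free energy (low modes after Grimme, 1 M) above the reactant at its lowest located minimum at ωB97M-V/def2-TZVP//B3LYP-D3(BJ)/ma-def2-SVP (with p functions on hydrogen) in a conductor-like polarizable continuum model of water that comes to 25.3 kcal/mol.

So far the level of theory has stayed put, so let us change it. On the geometries optimised at B3LYP-D3(BJ)/ma-def2-SVP (with p functions on hydrogen), the saddle point's and those of the minima on both sides, the barrier in electronic energy above the reactant at its lowest located minimum in a conductor-like polarizable continuum model of water comes to 27.7 kcal/mol at B3LYP-D3(BJ)/ma-def2-SVP (with p functions on hydrogen), 29.9 kcal/mol at M06-2X/def2-TZVP, 28.5 kcal/mol at PBE0-D3(BJ)/def2-TZVP, 28.6 kcal/mol at ωB97X-D/def2-TZVP and 29.0 kcal/mol at ωB97M-V/def2-TZVP.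

Where does the step lead? It ends with a reaction energy in electronic energy between the minima at the two ends of the path at B3LYP-D3(BJ)/ma-def2-SVP (with p functions on hydrogen) in a conductor-like polarizable continuum model of water that comes to -34.5 kcal/mol. It also has a reaction energy in electronic energy between the minima at the two ends of the path at ωB97M-V/def2-TZVP//B3LYP-D3(BJ)/ma-def2-SVP (with p functions on hydrogen) in a conductor-like polarizable continuum model of water that comes to -30.7 kcal/mol.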